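`CO[C:1](=[CH2:5])[CH2:8][O:3][C:2](N(C)C)=[S:6]`

The ring of atoms in which the bonds change has six members, running S6, C2, O3, C8, C1 and C5, and it comes from this reaction: `CO[C:1](=[CH2:5])[CH2:8][O:3][C:2](N(C)C)=[S:6]>>CO[C:1]([CH2:5][S:6][C:2](N(C)C)=[O:3])=[CH2:8]`. As drawn, from left to right, this step is a [3,3] rearrangement of an O-allylic thiono compound to the S-allylic thiolo compound, drawn as one step. The molecule on the left is an open-chain thiocarbamate with its allyl unit on oxygen. The central carbon of that allyl unit is C1, which carries a methoxy group and is double-bonded to the methylene end C5. The other methylene carbon, C8, is singly bonded to C1 and to O3. O3 links the allyl unit to C2, the thiocarbonyl carbon, which carries a dimethylamino group and holds S6 by a double bond. The molecule on the right has the same atoms and is an open-chain thiocarbamate with its allyl unit on sulfur and a carbonyl group at C2. One bond is new on the right: S6-C5 forms, joining the sulfur to the methylene end C5. One bond is gone: O3-C8 breaks, parting the allyl unit from oxygen. In the allyl unit, C8-C1 rises to a double bond and C1-C5 drops to a single bond. At C2, C2-O3 rises to a double bond and S6-C2 drops to a single bond. A reaction energy here is the product side's energy less the reactant side's, taken between the reactant and the product, each at its lowest located minimum; the geometries, the harmonic frequencies and the energies all come from one level, B3LYP-D3(BJ)/def2-SVP in the gas phase; throughout this class one molecule becomes another. This step's reaction energy is -12.1 kcal/mol in electronic energy and -13.0 kcal/mol with zero-point energy: a correction of -0.9 kcal/mol. Zero-point energy is what vibrations hold even at absolute zero; the number of molecules stays the same, so no free motion is traded for vibration: the correction comes from vibrations that have grown stiffer or softer. For the 14,077 computed steps of whatever class in which one molecule becomes another, the largest with 26 non-hydrogen atoms, the corrections centre on a median of 0.0 kcal/mol, with four in five between -0.9 kcal/mol and +1.8 kcal/mol; so a step of no known class is estimated by its electronic reaction energy unchanged, with 1.8 kcal/mol as the margin. In this one class 344 steps are counted: median correction -0.8 kcal/mol, four fifths of them between -1.0 kcal/mol and -0.7 kcal/mol; this step's own correction lies inside that range. With the class known, take 0.8 kcal/mol off a further step's electronic reaction energy to get the one with zero-point energy, with a margin of 0.2 kcal/mol, as far as that range reaches from the median; neither margin says how accurate a reaction energy is at this level: each measures the spread of the correction. This step by the coarser rule: -12.1 kcal/mol unchanged, against -13.0 kcal/mol from the calculation, a gap of 0.9 kcal/mol, inside that rule's margin of 1.8 kcal/mol. With the class known, -12.1 kcal/mol less 0.8 kcal/mol comes to -12.9 kcal/mol, which leaves 0.1 kcal/mol to the computed -13.0 kcal/mol, inside the class's margin of 0.2 kcal/mol; of the two the class's rule lands nearer.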